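`CC(C)/[CH:1]=[S+:3]/[O-:4].c1csc([C:5]#[CH:8])c1`

What changes in this ring closure when the isopropyl group on C1 is swapped for a 4-chlorophenyl group?

Start with the drawing, here for the isopropyl member: `CC(C)/[CH:1]=[S+:3]/[O-:4].c1csc([C:5]#[CH:8])c1>>CC(C)[C@@H:1]1[S:3][O:4][CH:8]=[C:5]1c1cccs1`. The left-hand partner is `CC(C)/[CH:1]=[S+:3]/[O-:4]` in that member and `[O-:4]/[S+:3]=[CH:1]/c1ccc(Cl)cc1` in the other, while the alkyne `[CH:8]#[C:5]c1cccs1` is the same in both. Sulfur carries the formal plus charge and oxygen the formal minus charge. The varied group sits directly on C1, an atom that gains a bond. The thiophene ring sits on C5, and C8 carries just a hydrogen. C1-C5 forms, O4-C8 forms, C1-S3 drops to a single bond, and the triple bond C5-C8 ends as a double bond in a ring of five atoms.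

The forecaster reasoned that the alkyne bearing the thiophene would donate into the low empty orbital of the dipole. It expected the 4-chlorophenyl group to lower that orbital and strengthen the interaction. It thought the isopropyl group would raise that orbital and weaken the match. The forecaster expected the branching on C1 to come close to the thiophene on C5, and it reasoned that a flat ring could turn away. It judged that the aryl ring would lose some conjugation as C1 pyramidalized, but it thought this penalty would be paid only in part at the transition state. The forecaster concluded that the 4-chlorophenyl member would have the lower barrier, and it guessed how wide the gap would be.

Barriers are counted from the separated molecules; unless something else is named they are given in electronic energy, in the gas phase, at ωB97M-V/def2-TZVP//B3LYP-D3(BJ)/def2-SVP. The blind forecast that the 4-chlorophenyl member would have the lower barrier holds: the barrier in electronic energy above the separated molecules at ωB97M-V/def2-TZVP//B3LYP-D3(BJ)/def2-SVP in the gas phase for the isopropyl member, 21.9 kcal/mol, is higher than that for the 4-chlorophenyl member, 19.7 kcal/mol. On the width of that gap, the blind forecast of 2.0 kcal/mol for the gap by which the 4-chlorophenyl member would lie below the other, both barriers taken in electronic energy above the separated molecules at ωB97M-V/def2-TZVP//B3LYP-D3(BJ)/def2-SVP in the gas phase, came out 0.2 kcal/mol too small, which counts as a hit. From the isopropyl member to the 4-chlorophenyl member, the barrier in electronic energy above the separated molecules at ωB97M-V/def2-TZVP//B3LYP-D3(BJ)/def2-SVP in the gas phase of the 4-chlorophenyl member lies 2.2 kcal/mol below that of the isopropyl member.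

Now take each transition state in turn. By bond order is meant the Wiberg bond order in the IAO basis, at B3LYP-D3(BJ)/def2-SVP. The varied group stands on C1. The next bond to ask about is C1-C5, then its partner O4-C8. The two members are about the same in the mean share of their change in bond order that the two forming bonds have made, the share of its change in bond order that C1-C5 has made and the share of its change in bond order that O4-C8 has made, all at the transition state.

Where do the two transition states sit on the path? The transition state is early in both members.

How evenly do the two forming bonds move? The synchronicity at the transition state of the isopropyl member, 0.80, is larger than that at the transition state of the 4-chlorophenyl member, 0.70. O4-C8 is further along than C1-C5 at the transition state of the 4-chlorophenyl member.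

And where does the step end? The reaction energy in electronic energy between the separate, relaxed molecules of the two sides at ωB97M-V/def2-TZVP//B3LYP-D3(BJ)/def2-SVP in the gas phase for the isopropyl member, -53.2 kcal/mol, and that for the 4-chlorophenyl member, -52.5 kcal/mol, are about the same.

How do the two members compare at the level of the geometries? The barrier in electronic energy above the separated molecules at B3LYP-D3(BJ)/def2-SVP in the gas phase for the 4-chlorophenyl member, 6.4 kcal/mol, is lower than that for the isopropyl member, 9.8 kcal/mol.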